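Start with the drawing. The reactant `C[Si:3](C)(C)[C@@H:5]1[CH:1]=[CH:4][CH:9]=[C:2]1F` is a five-membered carbon ring whose one saturated carbon, C5, carries the trimethylsilyl group and a hydrogen. C5 has two ring neighbours: C1, which bears a hydrogen, and C2, which bears the fluorine. So the silyl group sits right next to the fluorine-bearing carbon. In the product `C[Si:3](C)(C)[C@@H:1]1[CH:4]=[CH:9][C:2](F)=[CH:5]1` the silyl group stands on C1, and C2 with its fluorine lies between C5 and C9. Bond by bond, Si3-C1 forms and Si3-C5 breaks. C5-C2 and C4-C9 rise to double bonds, while C1-C4 and C9-C2 drop to single bonds.

The forecaster pictured silicon bridging C5 and C1 on its way across. It reasoned that the long, polarisable bonds of silicon to carbon and its low-lying empty orbitals should make this bridging easy. It expected such a silyl walk to be far easier than a hydrogen or alkyl migration. The fluorine on C2 was expected to act as a weak pi-donor in the delocalised five-carbon unit, which should take a little off the barrier. For the two isomers, the forecaster reasoned that moving the fluorine away from the saturated carbon should ease a mild unfavourable contact. It also mistakenly expected the carbon-fluorine bond to conjugate more evenly with both double bonds (the product's fluorine, on an inner diene carbon, donates essentially only into C5-C2), so on its reasoning the product should be marginally more stable.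

Time for numbers. The level is ωB97M-V/def2-TZVP//B3LYP-D3(BJ)/def2-SVP in the gas phase and the energies are given in electronic energy, unless something else is named; a barrier is counted from the reactant at its lowest located minimum. For the shift itself, the calculation arrives at a 15.0 kcal/mol barrier in electronic energy above the reactant at its lowest located minimum at ωB97M-V/def2-TZVP//B3LYP-D3(BJ)/def2-SVP in the gas phase. The blind forecast of 14.5 kcal/mol for the barrier in electronic energy above the reactant at its lowest located minimum at ωB97M-V/def2-TZVP//B3LYP-D3(BJ)/def2-SVP in the gas phase lies 0.5 kcal/mol under the calculated value and counts as a hit. Between the two isomers, the computed balance is a -0.3 kcal/mol reaction energy in electronic energy between the separate, relaxed molecules of the two sides at ωB97M-V/def2-TZVP//B3LYP-D3(BJ)/def2-SVP in the gas phase. As for the two isomers, the blind forecast of -1.0 kcal/mol for the reaction energy in electronic energy between the separate, relaxed molecules of the two sides at ωB97M-V/def2-TZVP//B3LYP-D3(BJ)/def2-SVP in the gas phase lies 0.7 kcal/mol under the calculated value and counts as a hit.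

Where does the count start? The step has one reactant molecule, and the end of the path itself offers a second starting point. Here the calculation has a 15.0 kcal/mol barrier in electronic energy above the minimum at the reactant end of the path at ωB97M-V/def2-TZVP//B3LYP-D3(BJ)/def2-SVP in the gas phase.

Last item for these notes: what happens when the method changes. In the calculation, with the saddle point and the minima on both sides kept as optimised at B3LYP-D3(BJ)/def2-SVP, the barrier in electronic energy above the reactant at its lowest located minimum in the gas phase comes to 16.8 kcal/mol at B3LYP-D3(BJ)/def2-SVP, 14.6 kcal/mol at M06-2X/6-311+G(d,p), 14.5 kcal/mol at M06-2X/6-31G(d), 16.9 kcal/mol at ωB97X-D/def2-SVP and 15.0 kcal/mol at ωB97M-V/def2-TZVP. Each shift against the geometry's own method is worth writing down. In electronic energy in the gas phase, the change from B3LYP-D3(BJ)/def2-SVP to M06-2X/6-311+G(d,p)//B3LYP-D3(BJ)/def2-SVP lowers the barrier, counted from the reactant at its lowest located minimum, by 2.2 kcal/mol. Next, in electronic energy in the gas phase, the change from B3LYP-D3(BJ)/def2-SVP to M06-2X/6-31G(d)//B3LYP-D3(BJ)/def2-SVP lowers the barrier, counted from the reactant at its lowest located minimum, by 2.2 kcal/mol. Finally, in electronic energy in the gas phase, the change from B3LYP-D3(BJ)/def2-SVP to ωB97X-D/def2-SVP//B3LYP-D3(BJ)/def2-SVP moves the barrier, counted from the reactant at its lowest located minimum, by 0.1 kcal/mol, which counts as about the same.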